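Own notes, starting from which groups sit on and next to the reacting atoms, as drawn: `[CH:4]#[N+:9][NH-:8].C[C@@H](C(F)(F)F)[CH:2]=[O:7]>>C[C@@H](C(F)(F)F)[C@@H:2]1[NH:8][N:9]=[CH:4][O:7]1`. The step drawn here, read from left to right, is a 1,3-dipolar cycloaddition of a nitrile imine to a carbonyl group.

The nitrile imine is a chain of three heavy atoms, C4, N9 and N8. C4 carries one hydrogen and is triply bonded to N9, which bears the formal plus charge; N8 bears the formal minus charge and one hydrogen. The other molecule is an aldehyde. Its carbonyl carbon C2 carries one hydrogen and is double-bonded to O7. The carbon next to C2 is a stereocentre with a methyl group, a trifluoromethyl group and a hydrogen on it. Two bonds form: C4-O7 and N8-C2. O7-C2 drops to a single bond, and C4-N9 is drawn double in the product. The product carries no formal charges and is a five-membered ring of C2, N8, N9, C4 and O7. C2 now has four different substituents, and the product is drawn with one defined configuration there.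

A barrier is counted from the separated molecules; the level is B3LYP-D3(BJ)/def2-SVP throughout, and the kind of energy is electronic; nothing was optimised in a solvent model: the gas-phase geometries are kept, and the energy in such a model is computed on them as they are. For this step a barrier of 3.1 kcal/mol in the gas phase stands beside one of 5.7 kcal/mol in a conductor-like polarizable continuum model of acetonitrile; the shift with the change of medium is +2.6 kcal/mol. Among the steps counted for the class, 54 in all, the barrier shifts by a median of +2.9 kcal/mol, in eight of ten steps by +1.8 kcal/mol to +4.0 kcal/mol; this step belongs to those counted and lies within that span. Should a further step of the class come up, to get the barrier in the conductor-like model of acetonitrile, add 2.9 kcal/mol to the one in the gas phase, plus or minus 1.1 kcal/mol, the farthest that the span runs from its median; the margin is on the shift alone, not on how true the continuum model is. With this step's own numbers the rule reads 3.1 kcal/mol plus 2.9 kcal/mol, or 6.0 kcal/mol, and the calculation in the conductor-like model of acetonitrile has 5.7 kcal/mol, and that leaves 0.3 kcal/mol, inside the margin; without the 2.9 kcal/mol of the rule the gap is 2.6 kcal/mol.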